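`N#Cc1ccc([C@H:1]([CH:5]=[CH2:6])[O:4][C:3](C(Cl)(Cl)Cl)=[NH:8])cc1`

C1 carries an aromatic ring with a cyano group at the position opposite, and it is also bonded to O4 and to the vinyl carbon C5. C3 carries a trichloromethyl group, and it is bonded to O4 and doubly bonded to N8. C6 is the methylene end of the C5-C6 double bond. The step as drawn is `N#Cc1ccc([C@H:1]([CH:5]=[CH2:6])[O:4][C:3](C(Cl)(Cl)Cl)=[NH:8])cc1>>N#Cc1ccc(/[CH:1]=[CH:5]\[CH2:6][NH:8][C:3](C(Cl)(Cl)Cl)=[O:4])cc1`. As drawn, from left to right, this step is a [3,3]-sigmatropic rearrangement of an allylic imidate to an amide (the Overman type).

N8-C6 forms and O4-C1 breaks. C3-O4 rises to a double bond, and C1-C5 rises to a double bond as well. N8-C3 drops to a single bond, and C5-C6 drops to a single bond too. At the transition state the reacting atoms form a ring of six atoms, a chair.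

The forecaster reasoned that trading a carbon-oxygen single bond and a carbon-nitrogen double bond for a carbon-oxygen double bond and a carbon-nitrogen single bond should release much energy and lower the barrier. The forecaster argued that the benzylic O4-C1 bond should be weak and should gain from conjugation with the ring as it stretches, so that O4-C1 would change before N8-C6. The forecaster judged that the transition state would be central, since much bond breaking would be needed by then. It reasoned that the path would run in one stage, with a single transition state and no intermediate.

What follows is electronic energy at B3LYP-D3(BJ)/def2-SVP in the gas phase wherever nothing else is named, with each barrier counted from the minimum at the reactant end of the path. By bond order is meant the Wiberg bond order in the IAO basis, by charge the IAO charge.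

The two drawn bonds N8-C6 and O4-C1 serve as the gauge along the path, and in the calculation at 1% of the stretch of the path in which the bonds change the electronic energy at B3LYP-D3(BJ)/def2-SVP in the gas phase is 16.4 kcal/mol above the minimum at the reactant end of the path, with N8-C6 at 2.65 Å (bond order 0.03), O4-C1 at 1.52 Å (0.82).

Where does the transition state lie? The transition state lies at 41% of the stretch of the path in which the bonds change.

How far have the bond changes come there? The blind forecast that the transition state would be central holds: judged by how far the bond changes have come at the transition state, 42% on average (under 40% early, over 60% late), the transition state is central; the per cent of the stretch says where it lies on the way, which is another measure.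

Do the two bonds change together or one after the other? The blind forecast that O4-C1 would change before N8-C6 along the path holds: along the path O4-C1 changes before N8-C6. In numbers, O4-C1 reaches half of its change at 34% of the stretch of the path in which the bonds change, while N8-C6 reaches half of its change at 61% of that stretch.

How many stages does the path have? The blind forecast that the path would run in one stage holds: the path has a single stage.

How high does the energy stand at the saddle point? The calculation returns a 35.2 kcal/mol barrier in electronic energy above the minimum at the reactant end of the path at ωB97M-V/def2-TZVP//B3LYP-D3(BJ)/def2-SVP in the gas phase. The path's own figure is a 27.2 kcal/mol barrier in electronic energy above the minimum at the reactant end of the path at B3LYP-D3(BJ)/def2-SVP in the gas phase. The blind forecast of 26.0 kcal/mol for the barrier in electronic energy above the minimum at the reactant end of the path at B3LYP-D3(BJ)/def2-SVP in the gas phase was 1.2 kcal/mol too low, which counts as a hit.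

Now N8-C6 and O4-C1 again: at 98% of the stretch of the path in which the bonds change the electronic energy at B3LYP-D3(BJ)/def2-SVP in the gas phase is 0.8 kcal/mol below the minimum at the reactant end of the path, with N8-C6 at 1.56 Å (bond order 0.90), O4-C1 at 2.46 Å (0.02).

The point at 98% of that stretch is not the path's end: its energy stands 22.1 kcal/mol above the minimum at the product end of the path. The step has a reaction energy in electronic energy between the minima at the two ends of the path at B3LYP-D3(BJ)/def2-SVP in the gas phase that comes to -22.9 kcal/mol.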